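A: The forecaster could see the structures, the bonds that change, the level, the medium and what was asked. It could see no number of the calculation. The step as drawn is `n1(CC2CCOCC2)c2c(cc([c:9](c2)[Cl:4])SCC)nc1Cc1ccc(cc1)OCC.c1n[n-:2]cc1>>c1cc(OCC)ccc1Cc1n(c2c(cc(SCC)[c:9](-[n:2]3nccc3)c2)n1)CC1CCOCC1.[Cl-:4]`.

B: Which bonds change?

A: C9-N2 forms and C9-Cl4 breaks. As drawn, the step is an attack by an anion at a halogen-bearing aromatic carbon.

B: What did the forecaster make of the ring that carries the chlorine?

A: It reasoned that the ring was only weakly activated, with no nitro or cyano group to stabilise a negative charge.

B: And the nucleophile?

A: The forecaster thought the pyrazolide a mediocre nucleophile because the anion was delocalised.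

B: Did anything else enter its estimate of the barrier?

A: The forecaster argued that the two partners would be strongly bound to each other and would have to give up part of that binding. It also expected the departure of chloride to assist the attack. The forecaster inferred its figure for the barrier from these points.

B: And the transition state?

A: The forecaster reasoned that a poorly activated ring would need considerable bond formation before chloride left. It expected C9-Cl4 to be stretched from its reactant length and C9-N2 to stand longer than in the product.

B: Then let us turn to the calculation.

A: Behind both energies and geometries stands a neural network potential named OrbMol v2. The scale is gas-phase electronic energy, from the partners' complex, where nothing else is named. One initial conformer lies behind the barrier.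

B: How large is the barrier?

A: The calculation finds a 33.9 kcal/mol barrier. The blind guess of 27.0 kcal/mol for the barrier proved 6.9 kcal/mol too low.

B: And the energy of the whole step?

A: The step as drawn has a -20.5 kcal/mol reaction energy from the first minimum to the last, with the products still together as one complex.

B: What about the two bonds at the transition state?

A: The charges and the Wiberg bond orders stem from GFN2-xTB. Take the new bond to nitrogen. The product side has C9-N2 at 1.43 Å at the path's end, and the saddle point has C9-N2 at 1.87 Å in the transition state. The forecast of 1.80 Å for C9-N2 was 0.07 Å too short. The same structure carries a bond order of 0.46 for C9-N2.

B: Where does the charge stand in that structure?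

A: The pyrazolide has given up charge at the transition state, and the substrate has taken up charge at the transition state.

B: And the bond to chlorine?

A: The saddle point carries a bond order of 0.92 for C9-Cl4 in the transition state. On the reactant side the computed structure has C9-Cl4 measuring 1.74 Å in the path's first minimum, and the saddle point has C9-Cl4 measuring 1.78 Å at the transition state. The guess of 2.10 Å for C9-Cl4 was 0.32 Å too long. The potential mimics ωB97M-V in def2-TZVPD. The energy of the saddle point was lowered by three tenths of a kcal/mol, a correction fitted to DFT on related steps.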